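`CC(C)/[CH:8]=[S+:1]/[O-:6].C[C:2](C)=[CH:3]CC#N>>CC(C)[C@@H:8]1[S:1][O:6][C:2](C)(C)[C@H:3]1CC#N`

`CC(C)/[CH:8]=[S+:1]/[O-:6].C[C:2](C)=[CH:3]C=O>>CC(C)[C@@H:8]1[S:1][O:6][C:2](C)(C)[C@H:3]1C=O`

As drawn, from left to right, either reaction is a 1,3-dipolar cycloaddition of a sulfine (a thiocarbonyl oxide) to an alkene.

The single change between the two structures is the group on C3 of the alkene: the cyanomethyl member carries a cyanomethyl group there, and the formyl member a formyl group. In the cyanomethyl member a methylene carbon is bonded to C3 and bears the cyano group; in the formyl member the carbonyl carbon of the aldehyde group is bonded directly to C3. Everything else is shared by both members. The sulfine has C8, bearing an isopropyl group and a hydrogen, doubly bonded to S1, and S1 is bonded to O6; as drawn, S1 carries a formal positive charge and O6 a formal negative one. The alkene has the double bond C3-C2, with two methyl groups on C2 and a hydrogen on C3. Two bonds form in each reaction: C8-C3 and O6-C2. The varied group stands on C3, one end of the new bond C8-C3. No bond breaks as drawn: C8-S1 drops to a single bond, and C3-C2 drops to a single bond. Each product is a five-membered ring running through C8, S1, O6, C2 and C3, free of formal charges, with the isopropyl group still on C8.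

Either member's barrier starts from the separated molecules; gaps of 1.0 kcal/mol or less are left uncalled; the kind of energy and the medium stay the same throughout: electronic energy, in the gas phase; each structure is the one optimised at B3LYP-D3(BJ)/def2-SVP, whatever the level of its energy.

At B3LYP-D3(BJ)/def2-SVP the barrier is 5.8 kcal/mol for the cyanomethyl member and 3.5 kcal/mol for the formyl member, a gap of 2.3 kcal/mol with the formyl member as the lower.

At ωB97M-V/def2-TZVP, the cyanomethyl member has a barrier of 16.5 kcal/mol and the formyl member one of 13.8 kcal/mol, a gap of 2.7 kcal/mol with the formyl member as the lower.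

From B3LYP-D3(BJ)/def2-SVP to ωB97M-V/def2-TZVP the cyanomethyl member's barrier moves by +10.7 kcal/mol and the formyl member's by +10.3 kcal/mol; taken as the formyl member's barrier less the cyanomethyl member's, the gap is -2.3 kcal/mol at B3LYP-D3(BJ)/def2-SVP and -2.7 kcal/mol at ωB97M-V/def2-TZVP, a move of 0.4 kcal/mol.

For the 436 pairs counted in this class, which 356 reactions make up, the sizes of the moves have these medians: 11.6 kcal/mol for a barrier, 0.7 kcal/mol for a gap; for eight of ten gaps the move is 1.1 kcal/mol or less; among the 297 pairs with a called gap at B3LYP-D3(BJ)/def2-SVP the order is the same at ωB97M-V/def2-TZVP for 249, the other way round for none and too close to call for 48; the count holds this pair too.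

Turning to a further pair of the class, the gap at ωB97M-V/def2-TZVP is usually found within 1.1 kcal/mol of the gap at B3LYP-D3(BJ)/def2-SVP; the barriers themselves move at least twice as far: 11.6 kcal/mol in the median against 0.7 kcal/mol; the 1.1 kcal/mol comes from the spread of the gaps' moves and holds nothing of the error of either level.

The gap of this pair moves by 0.4 kcal/mol, which lies within the 1.1 kcal/mol of eight in ten; and the order stands: the lower barrier is the formyl member's at B3LYP-D3(BJ)/def2-SVP and at ωB97M-V/def2-TZVP.

How often such an estimate holds was counted on some computed cases of the class; for further cases it may hold less often.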